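Which bonds change when the two molecules in `O[C:4](=[O:6])[CH2:5][CH3:1].C[OH:2]>>C[O:2][CH2:5][C:4](O)([OH:6])[CH3:1]` react?

Three bonds have to form, C4-C1, C5-O2 and O6-H2, two have to break, C5-C1 and O2-H2, and C4-O6 drops to a single bond. The steps classed with this one are steps that start from two molecules, taken from a public data set and computed anew; they share one pattern of bonds with it: a carbon-carbon bond forms, a carbon-oxygen bond forms, a hydrogen-oxygen bond forms, a carbon-carbon bond breaks, a hydrogen-oxygen bond breaks and a carbon-oxygen double bond becomes a single bond. Of a structure only the changing bonds, and which of them have an atom in common, decide on membership; 10 non-hydrogen atoms is the largest member's size.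

Now to the atoms themselves. One molecule is propanoic acid, `O[C:4](=[O:6])[CH2:5][CH3:1]`, and the other is methanol, `C[OH:2]`. In the acid, C4 is the carboxyl carbon: it carries a hydroxyl group, the doubly bonded oxygen O6 and the methylene carbon C5. C5 bears two hydrogens and the methyl carbon C1, which bears three hydrogens. In methanol, O2 carries a methyl group and the hydrogen H2. C5-O2 and O6-H2 join atoms of the two molecules, whereas C4-C1 joins two atoms of the acid. Of the two oxygens on C4, O6 is the one that takes part, and its new partner is H2 from methanol. The reacting atoms C1, C4, O6, H2, O2 and C5 form a ring of six atoms at the saddle point. In the product, `C[O:2][CH2:5][C:4](O)([OH:6])[CH3:1]`, C5 now bears a methoxy group through O2, and C4 now bears the methyl group of C1 and two hydroxyl groups, one of them O6 with the former H2.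

Both barriers count from the separated molecules, at B3LYP-D3(BJ)/def2-SVP, with geometries and harmonic frequencies of that level, as ideal gases at 298.15 K and 1 atm each; in this class two molecules meet at the saddle point. A free energy of activation holds more than the electronic barrier: the changes in zero-point energy and thermal enthalpy, and the entropy change times minus the temperature. For this step the calculation gives 80.2 kcal/mol in electronic energy and 90.7 kcal/mol in free energy: its correction is +10.5 kcal/mol. Taken alone the entropy term amounts to +12.2 kcal/mol; joining two freely moving molecules into one unit at the saddle point trades translation and rotation for vibration. The class is counted over 33 steps: their median correction is +10.9 kcal/mol, and four in five of them fall between +9.7 kcal/mol and +11.7 kcal/mol; the step told here lies inside that range. An estimate for a further step of the class: its electronic barrier and 10.9 kcal/mol on top, give or take 1.2 kcal/mol; at least four counted steps in five bear that out. Tried on this step: 80.2 kcal/mol and 10.9 kcal/mol add up to 91.1 kcal/mol; the calculation gives 90.7 kcal/mol: 0.4 kcal/mol off, inside the margin.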